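Bonds to make in `C/[N+:9]([O-:7])=[CH:2]/C#N.FC(F)(F)[C:6]#[CH:8]>>C[N:9]1[O:7][CH:8]=[C:6](C(F)(F)F)[C@@H:2]1C#N`: C2-C6 forms between the carbon end of the nitrone and the inner carbon of the alkyne, and O7-C8 forms between the nitrone oxygen and the terminal carbon of the alkyne. Nothing has to break outright; C2-N9 drops to a single bond, and C6-C8 goes from a triple to a double bond. Now the partners as drawn. One is a nitrone: N9 carries the positive charge, a methyl group and O7, and O7 carries the negative charge. C2, double-bonded to N9, holds one hydrogen and a cyano group. The other is a small terminal alkyne: C8 holds one hydrogen and C6 holds a trifluoromethyl group. The product has a new five-membered ring made of N9, O7, C8, C6 and C2, with its one carbon-carbon double bond at C6-C8. N9 and O7 are neutral in it, N9 being bonded to O7, C2 and the methyl group, and C2 is a stereocentre, drawn as one configuration.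

We have computed 43 reactions of this reaction's class ourselves and counted them into a card (a summary in numbers, counted over reactions of one class); as drawn, each of them is a 1,3-dipolar cycloaddition of a nitrone to an alkyne; all of them pair a nitrone with a terminal alkyne; the card takes, of each reaction, the path that bonds the substituted carbon of the alkyne to the carbon end of the dipole. What changes across the card's reactions: the group on the nitrone's carbon and the group on the triple bond; apart from that they are drawn alike. The level is ωB97M-V/def2-TZVP//B3LYP-D3(BJ)/def2-SVP in the gas phase, the energies are electronic, and a barrier counts from the separated molecules. On the card the middle eight tenths of the barriers run from 7.8 kcal/mol to 16.5 kcal/mol, around a median of 9.8 kcal/mol. Tried on its own members, each left out in turn, the median of the others misses the calculated barrier by 2.6 kcal/mol on the mean; 53% of these estimates lie within two kcal/mol. For this reaction, left out of the count, the card says 9.6 kcal/mol. This reaction's barrier from the calculation itself is 10.4 kcal/mol. The range of eight in ten of the card's barriers has this one inside it. Estimate and calculation lie 0.8 kcal/mol apart, the estimate too low; on the mean the card errs by 2.6 kcal/mol, so this miss is the smaller. At the saddle point, for C2-C6 eight of ten of the card's reactions have 2.22 Å to 2.32 Å, the card estimates 2.25 Å, and the calculation gives 2.24 Å; for O7-C8 eight of ten of the card's reactions have 1.95 Å to 2.09 Å, the card estimates 2.02 Å, and the calculation gives 2.02 Å.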